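Seeing `C1COC([C:7]#[N+:5][S-:3])O1.COC(=O)[C:1]#[C:9]C(F)(F)F>>COC(=O)[c:1]1[c:7](C2OCCO2)[n:5][s:3][c:9]1C(F)(F)F`, the forecaster thought of a ring closure. The step drawn here, read from left to right, is a 1,3-dipolar cycloaddition of a nitrile sulfide to an alkyne. Here partner A is `[S-:3][N+:5]#[C:7]C1OCCO1`, which bears S3, N5 and C7, and partner B is `COC(=O)[C:1]#[C:9]C(F)(F)F`, which bears C1 and C9. In partner A, C7 bears the dioxolane ring and is triply bonded to N5, which carries a formal positive charge, while the terminal S3 carries a formal negative charge. In partner B, a triple bond joins C1, which bears the ester group, to C9, which bears the trifluoromethyl group. Two bonds form, C7-C1 and S3-C9. The product holds a five-membered ring.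

The forecaster judged partner A a high-energy dipole with a small gap between its filled and empty frontier orbitals. It reasoned that partner B should be a strong acceptor, activated at both ends by its two groups. The forecaster expected effective donation from the dipole into the alkyne, and it concluded that the intrinsic barrier should be low. The dioxolane ring was thought to be mainly a spectator. The forecaster argued that attraction between the two pieces should lower the barrier further. For the geometry, it pictured a polarised dipole. The soft, diffuse sulfur end would be expected to bond from far away, so S3-C9 should be long at the transition state. The forecaster reasoned that C7-C1 should be the shorter of the two forming bonds, in the mistaken belief that the ester group should make C1 the better electrophile, when an ester in fact makes the far carbon, here C9, the electrophilic one. It judged the step strongly exothermic, and it concluded that the transition state should be early.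

For the energies from here on, unless something else is named, an energy here is an electronic energy at B3LYP-D3(BJ)/def2-TZVP on geometries from B3LYP-D3(BJ)/def2-SVP in the gas phase, and a barrier is counted from the separated molecules. The path has a single stage. The frontier levels in the calculation include the HOMO of partner A at -6.0 eV at B3LYP-D3(BJ)/def2-SVP and the LUMO of partner B at -2.1 eV at B3LYP-D3(BJ)/def2-SVP. The gap from the HOMO of partner A to the LUMO of partner B at B3LYP-D3(BJ)/def2-SVP, 3.9 eV, is smaller than the gap from the HOMO of partner B to the LUMO of partner A at B3LYP-D3(BJ)/def2-SVP, 7.7 eV.

Now the height of the step. The calculation gives a barrier of 6.5 kcal/mol in electronic energy above the complex of the two partners at B3LYP-D3(BJ)/def2-TZVP//B3LYP-D3(BJ)/def2-SVP in the gas phase. The other starting point gives a barrier of -0.4 kcal/mol in electronic energy above the separated molecules at B3LYP-D3(BJ)/def2-TZVP//B3LYP-D3(BJ)/def2-SVP in the gas phase. The blind forecast of 10.0 kcal/mol for the barrier in electronic energy above the separated molecules at B3LYP-D3(BJ)/def2-TZVP//B3LYP-D3(BJ)/def2-SVP in the gas phase came out 10.4 kcal/mol too high. The full step comes to a reaction energy of -86.6 kcal/mol in electronic energy between the separate, relaxed molecules of the two sides at B3LYP-D3(BJ)/def2-TZVP//B3LYP-D3(BJ)/def2-SVP in the gas phase.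

Turning to the two partners at the saddle point, the electronic distortion energy of partner A at B3LYP-D3(BJ)/def2-SVP in the gas phase, 9.3 kcal/mol, and that of partner B, 8.6 kcal/mol, are about the same. Against this cost stands an electronic interaction energy of -21.7 kcal/mol between the two distorted partners at the transition state at B3LYP-D3(BJ)/def2-SVP in the gas phase.

The geometry comes next. The optimised structure has C7-C1 measuring 2.43 Å at the transition state. The forecast of 2.25 Å for C7-C1 came out 0.18 Å too short. At the sulfur end, the same structure has S3-C9 measuring 2.61 Å. The forecast of 2.60 Å for S3-C9 came out 0.01 Å too short, which counts as a hit. The finished ring has C7-C1 measuring 1.44 Å at the product end of the path and S3-C9 measuring 1.72 Å.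

How far have the bonds come? Charges are IAO charges and bond orders are Wiberg bond orders in the IAO basis, at B3LYP-D3(BJ)/def2-SVP. The saddle point carries a bond order of 0.17 for C7-C1 at the transition state and a bond order of 0.25 for S3-C9. The two triple bonds of the partners stand at a bond order of 2.27 for C7-N5 and a bond order of 2.51 for C1-C9. Between the partners, partner A has given up 0.18 e of charge at the transition state, and partner B has taken up 0.18 e of charge at the transition state. In terms of progress, C7-C1 stands at 14% of its change in bond order at the transition state, and S3-C9 stands at 20% of its change in bond order. The two forming bonds have made 17% of their change in bond order on average. The blind forecast that the transition state would be early holds: the saddle point is early. This step's reaction energy is better taken from ωB97M-V/def2-TZVP, which on the same geometries gives -97.3 kcal/mol.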